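Start with the drawing alone, and ask what it can settle: `CC(C)Cc1ccc(-[c:8]2[n:2][s:7][c:9](=O)[o:3]2)cc1>>CC(C)Cc1ccc([C:8]#[N+:2][S-:7])cc1.O=[C:9]=[O:3]`. The left side is a five-membered ring with one sulfur, one nitrogen, one oxygen and two carbons. Going round it, the atoms run C8, N2, S7, C9, O3 and back to C8. C8 carries a benzene ring, and that ring bears an isobutyl group at the opposite position. C9 carries a carbonyl oxygen outside the ring, and it sits between S7 and O3. N2 stands between C8 and S7.

Which bonds must go? Two bonds break as drawn, C8-O3 and S7-C9. On the right, C8 and N2 are joined by a triple bond, with a positive charge on N2 and a negative charge on S7. C9 and O3 are joined by a double bond in the carbon dioxide. The benzene ring and its isobutyl group appear unchanged on both sides.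

As drawn, from left to right, this step is a loss of carbon dioxide from a 1,3,4-oxathiazol-2-one to a nitrile sulfide.

The drawing stops there. How high is the saddle point between these two sides, and how much does that figure depend on the level used? Before any figure can mean anything, its terms have to be known: the level is B3LYP-D3(BJ)/def2-SVP in the gas phase and the energies are given in electronic energy, unless something else is named; a barrier is counted from the reactant at its lowest located minimum. The saddle point and the minima on both sides were optimised at that level, and each of the other levels is a single point on those geometries.

Keep the functional and change the basis set: what happens to the barrier? For this saddle point, in electronic energy in the gas phase, the change from B3LYP-D3(BJ)/def2-SVP to B3LYP-D3(BJ)/def2-TZVP//B3LYP-D3(BJ)/def2-SVP moves the barrier, counted from the reactant at its lowest located minimum, by 0.7 kcal/mol, which counts as about the same. Now change the functional and return to the first basis set: what then? Here, in electronic energy in the gas phase, the change from B3LYP-D3(BJ)/def2-SVP to PBE0-D3(BJ)/def2-SVP//B3LYP-D3(BJ)/def2-SVP raises the barrier, counted from the reactant at its lowest located minimum, by 6.1 kcal/mol. And with that second functional on the other basis set? For the same saddle point, in electronic energy in the gas phase, the change from B3LYP-D3(BJ)/def2-SVP to PBE0-D3(BJ)/def2-TZVP//B3LYP-D3(BJ)/def2-SVP raises the barrier, counted from the reactant at its lowest located minimum, by 6.9 kcal/mol. One level remains, with a functional and a basis set of its own. In this case, in electronic energy in the gas phase, the change from B3LYP-D3(BJ)/def2-SVP to ωB97X-D/6-311+G(d,p)//B3LYP-D3(BJ)/def2-SVP raises the barrier, counted from the reactant at its lowest located minimum, by 4.1 kcal/mol.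

Shifts alone leave the actual heights open, and a careful reader asks for those next, in the same sequence of levels. On the geometries optimised at B3LYP-D3(BJ)/def2-SVP, the saddle point's and those of the minima on both sides, the barrier in electronic energy above the reactant at its lowest located minimum in the gas phase comes to 33.5 kcal/mol at B3LYP-D3(BJ)/def2-SVP, 32.8 kcal/mol at B3LYP-D3(BJ)/def2-TZVP, 39.6 kcal/mol at PBE0-D3(BJ)/def2-SVP, 40.4 kcal/mol at PBE0-D3(BJ)/def2-TZVP and 37.6 kcal/mol at ωB97X-D/6-311+G(d,p).

What about the two ends of the path? How much energy lies between the ring on the left and the two molecules on the right? The geometry's own level gives a 14.5 kcal/mol reaction energy in electronic energy between the separate, relaxed molecules of the two sides at B3LYP-D3(BJ)/def2-SVP in the gas phase. Next in the sequence stands an 11.5 kcal/mol reaction energy in electronic energy between the separate, relaxed molecules of the two sides at B3LYP-D3(BJ)/def2-TZVP//B3LYP-D3(BJ)/def2-SVP in the gas phase. Then comes a 21.5 kcal/mol reaction energy in electronic energy between the separate, relaxed molecules of the two sides at PBE0-D3(BJ)/def2-SVP//B3LYP-D3(BJ)/def2-SVP in the gas phase. The calculation continues with a 21.0 kcal/mol reaction energy in electronic energy between the separate, relaxed molecules of the two sides at PBE0-D3(BJ)/def2-TZVP//B3LYP-D3(BJ)/def2-SVP in the gas phase. The remaining level yields a 14.5 kcal/mol reaction energy in electronic energy between the separate, relaxed molecules of the two sides at ωB97X-D/6-311+G(d,p)//B3LYP-D3(BJ)/def2-SVP in the gas phase.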